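Begin with the reaction as drawn, and look at what sits on the reacting atoms: `C[N+:6](=[CH2:9])[N-:4]C(=O)c1ccccc1.C[C:7]#[CH:3]>>C[N:6]1[CH2:9][CH:3]=[C:7](C)[N:4]1C(=O)c1ccccc1`. N4 carries a benzoyl group and a formal negative charge. Its neighbour N6 carries a methyl group and a formal positive charge, and N6 is doubly bonded to the methylene carbon C9. In the other molecule, C3 is the terminal alkyne carbon with its hydrogen, and C7 bears a methyl group.

What has to change? You can read that off the two sides: C9-C3 forms, N4-C7 forms, and C9-N6 drops to a single bond. The triple bond C3-C7 becomes a double bond. The drawn product holds a five-membered ring, and its formal charges are gone.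

The step drawn here, read from left to right, is a 1,3-dipolar cycloaddition of an azomethine imine to an alkyne.

What would you expect for the barrier from these structures alone? The forecaster reasoned that the benzoyl group draws the lone pair of N4 into the carbonyl. That should lower the highest occupied orbital of the dipole and make it less nucleophilic. The forecaster judged propyne to be an unactivated partner, and it expected only a moderate orbital match. Bending the linear alkyne should add to the cost, and partial loss of the amide conjugation at N4 should add further.

And where should the step end? The forecaster reasoned that two new sigma bonds would replace two pi bonds. It expected the charge separation of the dipole to be quenched as well. It concluded that the step would release a great deal of energy.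

So what does the calculation say? Energies are given in electronic energy at ωB97M-V/def2-TZVP//B3LYP-D3(BJ)/def2-SVP in the gas phase and a barrier is counted from the separated molecules, unless something else is named.

How high is the climb? The calculation arrives at a barrier of 13.7 kcal/mol in electronic energy above the separated molecules at ωB97M-V/def2-TZVP//B3LYP-D3(BJ)/def2-SVP in the gas phase. The blind forecast of 17.0 kcal/mol for the barrier in electronic energy above the separated molecules at ωB97M-V/def2-TZVP//B3LYP-D3(BJ)/def2-SVP in the gas phase proved 3.3 kcal/mol too high.

Now keep the same geometries and change the method. With the saddle point and the minima on both sides kept as optimised at B3LYP-D3(BJ)/def2-SVP, the barrier in electronic energy above the separated molecules in the gas phase comes to 8.3 kcal/mol at B3LYP-D3(BJ)/def2-SVP, 14.4 kcal/mol at M06-2X/def2-TZVP, 7.4 kcal/mol at PBE0-D3(BJ)/def2-SVP, 11.4 kcal/mol at ωB97X-D/def2-SVP and 13.7 kcal/mol at ωB97M-V/def2-TZVP.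

How far does each value move from the one at the geometry's own level? Take them in turn. In electronic energy in the gas phase, the change from B3LYP-D3(BJ)/def2-SVP to M06-2X/def2-TZVP//B3LYP-D3(BJ)/def2-SVP raises the barrier, counted from the separated molecules, by 6.1 kcal/mol. Next, in electronic energy in the gas phase, the change from B3LYP-D3(BJ)/def2-SVP to ωB97X-D/def2-SVP//B3LYP-D3(BJ)/def2-SVP raises the barrier, counted from the separated molecules, by 3.1 kcal/mol. Finally, in electronic energy in the gas phase, the change from B3LYP-D3(BJ)/def2-SVP to PBE0-D3(BJ)/def2-SVP//B3LYP-D3(BJ)/def2-SVP moves the barrier, counted from the separated molecules, by 0.9 kcal/mol: the two values count as about the same.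

Where does the step lead? The geometry's own level gives a -52.7 kcal/mol reaction energy in electronic energy between the minima at the two ends of the path at B3LYP-D3(BJ)/def2-SVP in the gas phase. The same two minima carry a -54.5 kcal/mol reaction energy in electronic energy between the minima at the two ends of the path at ωB97M-V/def2-TZVP//B3LYP-D3(BJ)/def2-SVP in the gas phase. The separate molecules give a -58.8 kcal/mol reaction energy in electronic energy between the separate, relaxed molecules of the two sides at ωB97M-V/def2-TZVP//B3LYP-D3(BJ)/def2-SVP in the gas phase. The blind forecast of -50.0 kcal/mol for the reaction energy in electronic energy between the separate, relaxed molecules of the two sides at ωB97M-V/def2-TZVP//B3LYP-D3(BJ)/def2-SVP in the gas phase proved 8.8 kcal/mol too high.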